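Exam question: work through the step `O=C(CO)Nc1cc2c(=O)n(Cc3ccc(Cl)c(Cl)c3)cnc2[n:6]c1.CNC(=O)[CH2:5][Cl:3]>>CNC(=O)[CH2:5][n+:6]1cc(NC(=O)CO)cc2c(=O)n(Cc3ccc(Cl)c(Cl)c3)cnc21.[Cl-:3]` from its structures.

How much of the N6-C5 bond and of the C5-Cl3 bond is present at the saddle point, and how high is the barrier?

In kind, the step is a displacement of halide from an alkyl halide by the ring nitrogen of a pyridine-type heteroarene.

The answer begins with the two sides as drawn. The substrate is built of two fused six-membered rings. N6 is a ring nitrogen with two ring neighbours, and it carries neither hydrogen nor charge. One neighbour is a ring-fusion carbon. The other is a ring carbon bearing hydrogen, and next to that carbon stands the carbon with the hydroxyacetamido group. The fused ring holds two further nitrogens, one of them bearing the dichlorobenzyl group, and a carbonyl group. In the chloroacetamide, C5 is a methylene carbon joined to Cl3 and to the carbonyl carbon of the methylamide group.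

Comparing the two sides, one bond forms and one breaks: N6-C5 forms and C5-Cl3 breaks. In the product, N6 bears a formal positive charge and remains in its ring, and chloride stands apart as an anion.

What are the lengths of these bonds in their intact form? The computation finds C5-Cl3 at 1.79 Å at the start of the path and an N6-C5 distance of 1.48 Å at the product end of the path.

How long are both bonds at the transition state, and what is the angle at C5? The computed structure shows lengths of 1.91 Å for N6-C5 and 2.39 Å for C5-Cl3 at the transition state, beside N6-C5-Cl3 at 175° at the saddle.

As for how much of each bond is present, the charges and the Wiberg bond orders were computed with GFN2-xTB. The saddle point has an N6-C5 bond order of 0.42 at the saddle point and a C5-Cl3 bond order of 0.43.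

Which partner gives electrons, and which receives them? In the calculation, the substrate has given up charge at the transition state, and the chloroacetamide has taken up charge at the transition state.

That leaves the height of the step. The neural network potential OrbMol v2 provided energies and structures. For this height, the zero is the complex of the two partners, in gas-phase electronic energy, where nothing else is named. The calculation gives this step a barrier of 33.6 kcal/mol. One initial conformer stands behind the barrier. The potential imitates ωB97M-V with def2-TZVPD.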